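`FC(F)(F)c1ccc([C:3](=[O:2])[N-:4][N+:6]#[C:5]c2ccccc2)cc1`

A: The one bond to make is C5-O2, and no bond is drawn as breaking: `FC(F)(F)c1ccc([C:3](=[O:2])[N-:4][N+:6]#[C:5]c2ccccc2)cc1>>FC(F)(F)c1ccc(-[c:3]2[o:2][c:5](-c3ccccc3)[n:6][n:4]2)cc1`. The step drawn here, read from left to right, is a ring closure of an N-acyl nitrile imine to a 1,3,4-oxadiazole.

B: Walk me through the open chain on the left, atom by atom.

A: C3 carries a benzene ring with the trifluoromethyl group para to C3, and O2 is double-bonded to C3 as a carbonyl oxygen. Along the chain from C3 comes N4, with the formal negative charge, then N6, with the formal positive charge. N6 is triple-bonded to C5, and C5 carries the plain phenyl ring.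

B: Now the right-hand side, please.

A: The product holds a five-membered ring with two nitrogens and one oxygen. Its atoms are O2, C3, N4, N6 and C5, and C5-O2 closes it. Both aryl groups stay on their carbons: C3 and C5 keep what they carry on the left. The two formal charges are gone.

B: Other bonds differ between the two drawings as well.

A: They do. A word on the yardstick: the bond orders are of Wiberg's kind, in the IAO basis and the charges are IAO charges. As drawn, C3-O2 drops to a single bond and N4-C3 rises to a double bond. C5-N6 is drawn triple on the left and stands in the ring on the right.

B: Then on to the path. Which energies are we using?

A: Unless something else is named, an energy here is an electronic energy at B3LYP-D3(BJ)/def2-SVP in the gas phase, and a barrier is counted from the minimum at the reactant end of the path. Look at C5 and O2, the two atoms of the new bond. In the calculation, at 2% of the stretch of the path in which the bonds change the electronic energy at B3LYP-D3(BJ)/def2-SVP in the gas phase is 5.6 kcal/mol above the minimum at the reactant end of the path, with C5-O2 at 2.56 Å (bond order 0.10).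

B: Where does the transition state lie?

A: The transition state comes at 30% of the stretch of the path in which the bonds change. As for its character, judged by how far the bond changes have come, the transition state is early. For the stretch as a whole, along the path the bonds change in one stage.

B: How high is the barrier?

A: The calculation puts the climb at a 6.7 kcal/mol barrier in electronic energy above the minimum at the reactant end of the path at B3LYP-D3(BJ)/def2-SVP in the gas phase. Beside it stands a 5.4 kcal/mol barrier in electronic energy above the minimum at the reactant end of the path at ωB97M-V/def2-TZVP//B3LYP-D3(BJ)/def2-SVP in the gas phase.

B: At what point of the stretch has C5-O2 come midway?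

A: C5-O2 is half changed at 63% of the stretch of the path in which the bonds change.

B: Stay with C5-O2 and take one more point of the path.

A: The computed path says that at 51% of the stretch of the path in which the bonds change the electronic energy at B3LYP-D3(BJ)/def2-SVP in the gas phase is 5.1 kcal/mol above the minimum at the reactant end of the path, with C5-O2 at 2.07 Å (bond order 0.40). Note that the point at 51% of that stretch is not the path's end: its energy stands 36.5 kcal/mol above the minimum at the product end of the path. The step has a reaction energy of -31.4 kcal/mol in electronic energy between the minima at the two ends of the path at B3LYP-D3(BJ)/def2-SVP in the gas phase. This step's reaction energy is better taken from ωB97M-V/def2-TZVP, which on the same geometries gives -39.7 kcal/mol.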